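Look at the step on the board today: `CC(C)(c1ccccc1)[C:2]#[CH:8].Cl[B:1](Cl)[Cl:7]>>CC(C)(c1ccccc1)/[C:2](=[CH:8]/[Cl:7])[B:1](Cl)Cl`. The forecaster thought of charge straight away: as boron came in at C2, positive character should gather on the other alkyne carbon, C8. The step drawn here, read from left to right, is a haloboration of an alkyne, boron and the halogen adding to one side over four centres. To fix the names, partner A is `[CH:8]#[C:2]C(C)(C)c1ccccc1`, which bears C2 and C8, and partner B is `Cl[B:1](Cl)[Cl:7]`, which bears B1 and Cl7.

Read the drawing with me. C8 is the terminal alkyne carbon and carries one hydrogen. C2 carries a quaternary carbon with two methyl groups and a phenyl ring. In the product, B1 is bonded to C2 and keeps two chlorines, and Cl7 is bonded to C8. So two bonds form, C2-B1 and C8-Cl7, one breaks, B1-Cl7, and the triple bond between C2 and C8 becomes a double bond.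

How high should the climb be? The forecaster reasoned that a terminal carbon would carry such charge poorly. It argued that the quaternary carbon beside C2 would have helped only with charge at C2. The dimethylphenylmethyl group should also stand in the way of the boron fragment on its road to C2. The forecaster concluded that both effects would push the barrier up, and that tightening the partners into a four-centre arrangement would add to it.

And the bonds at the saddle point? The forecaster pictured boron as the electrophilic anchor, with chlorine moving only once the carbon framework had acquired electron demand. B1-Cl7 should then be stretched but unbroken, and C8-Cl7 should still be long. The forecaster concluded that one new bond well advanced and the other partly made would put the transition state near the middle of the path.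

Now the calculation. What does it locate? The saddle point has a single imaginary frequency of 209i cm-1, and the path runs in one stage. A note on the terms you will meet: the bond orders are of Wiberg's kind, in the IAO basis and the charges are IAO charges, at B3LYP-D3(BJ)/def2-SVP.

Take the bond that breaks. The path opens with B1-Cl7 at 1.76 Å at the reactant end of the path, and the saddle point shows B1-Cl7 at 1.93 Å at the transition state. The forecast of 2.08 Å for B1-Cl7 was 0.15 Å too long, which counts as a hit.

Now the carbon-chlorine bond in the making. Its end point is C8-Cl7 at 1.75 Å at the product end of the path, and the saddle point shows C8-Cl7 at 2.46 Å at the transition state. The forecast of 2.40 Å for C8-Cl7 was 0.06 Å too short, which counts as a hit.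

What about boron and carbon? The optimised structure has C2-B1 at 1.72 Å, and the path ends with C2-B1 at 1.57 Å at the product end of the path.

How far have the bonds come? C2-B1 stands at 66% of its change in bond order at the transition state. C8-Cl7 stands at 22% of its change in bond order, and B1-Cl7 stands at 33% of its change in bond order. The old triple bond shows a bond order of 2.18 for C2-C8. The three forming and breaking bonds have made 41% of their change in bond order on average. The blind forecast that the transition state would be central holds: the saddle point is central.

What moves at the saddle point? Of the stretching of the three forming and breaking bonds in the imaginary mode, C8-Cl7 makes up 63%. For the sequence along the way, along the path C8-Cl7 lags behind C2-B1, and along the path C8-Cl7 and B1-Cl7 change together.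

Which way does the charge go, do you think? Partner A has given up 0.33 e of charge at the transition state, and partner B has taken up 0.33 e of charge at the transition state. On the orbitals, the gap from the HOMO of partner B to the LUMO of partner A at B3LYP-D3(BJ)/def2-SVP, 8.3 eV, is larger than the gap from the HOMO of partner A to the LUMO of partner B at B3LYP-D3(BJ)/def2-SVP, 5.3 eV. Now look at single atoms. The path opens with a charge of -0.25 e on C8 at the reactant end of the path, and the saddle point has a charge of 0.00 e on C8 at the transition state. The migrating chlorine goes from a charge of -0.04 e on Cl7 at the reactant end of the path to a charge of -0.16 e on Cl7 at the transition state.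

On to the energy. Unless something else is named, an energy here is a free energy (low modes after Grimme, 1 M) at ωB97M-V/def2-TZVP on geometries from B3LYP-D3(BJ)/def2-SVP in the gas phase, and a barrier is counted from the complex of the two partners. What does it cost to bend the two partners into shape? The electronic distortion energy of partner B at B3LYP-D3(BJ)/def2-SVP in the gas phase, 30.6 kcal/mol, is larger than that of partner A, 18.7 kcal/mol. And what comes back once they meet? The 18.7 kcal/mol of electronic energy to distort partner A, the 30.6 kcal/mol of electronic energy to distort partner B and the electronic interaction energy of -35.3 kcal/mol between them add up to the barrier of 14.0 kcal/mol in electronic energy above the separated molecules at B3LYP-D3(BJ)/def2-SVP in the gas phase.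

Where does the path end? The step comes out at a -6.9 kcal/mol reaction energy in free energy (low modes after Grimme, 1 M) between the minima at the two ends of the path at ωB97M-V/def2-TZVP//B3LYP-D3(BJ)/def2-SVP in the gas phase.

Last, the figure you came for. The climb comes to a barrier of 26.0 kcal/mol in free energy (low modes after Grimme, 1 M) above the complex of the two partners at ωB97M-V/def2-TZVP//B3LYP-D3(BJ)/def2-SVP in the gas phase. The blind forecast of 22.0 kcal/mol for the barrier in free energy (low modes after Grimme, 1 M) above the complex of the two partners at ωB97M-V/def2-TZVP//B3LYP-D3(BJ)/def2-SVP in the gas phase was 4.0 kcal/mol too low.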